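`O=[C:5]1[CH2:9][CH:2]=[CH:1][C@H:3](C2CCCC2)[O:8]1>>O=[C:5]=[O:8].C1CCC(/[CH:3]=[CH:1]/[CH:2]=[CH2:9])C1`

`N#Cc1ccc([C@@H:3]2[CH:1]=[CH:2][CH2:9][C:5](=O)[O:8]2)cc1>>N#Cc1ccc(/[CH:3]=[CH:1]/[CH:2]=[CH2:9])cc1.O=[C:5]=[O:8]`

One class holds both reactions shown: taken from left to right as drawn, either one is a retro-hetero-Diels-Alder loss of carbon dioxide from a 3,6-dihydro-2-pyranone to a diene.

In the cyclopentyl member and the 4-cyanophenyl member alike, the left-hand side is one molecule built on a ring of six atoms, read round as C5, C9, C2, C1, C3, O8. C5 carries a carbonyl oxygen, C9 is a methylene, and C2 and C1 share the double bond of the ring. The right-hand side of each member is two molecules: carbon dioxide, made up of C5, O8 and the carbonyl oxygen, and an open-chain diene with the carbon chain C3, C1, C2, C9, in which C9 is a terminal methylene.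

Two bonds of the left-hand side are gone on the right-hand side, the same two in each member: C9-C5 breaks and C3-O8 breaks. C9-C2 rises to a double bond, C1-C3 rises to a double bond, O8-C5 rises to a double bond in the carbon dioxide, and C2-C1 drops to a single bond at the centre of the diene.

One group is changed from member to member, the group on C3. In the cyclopentyl member it is a saturated ring of five carbons; in the 4-cyanophenyl member it is a benzene ring with a cyano group para to the point of attachment. On the left-hand side this group sits directly on C3, an atom whose bond to O8 breaks. On the right-hand side it sits on that same atom, now the end of the diene opposite C9. The cyano group itself stands further off, across the benzene ring from C3.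

A reaction energy is, for both members, the difference between the separate, relaxed molecules of the two sides, left-hand side subtracted from right-hand side; the structures of reactants and products were optimised once, at B3LYP-D3(BJ)/def2-SVP, and their harmonic frequencies come from that level too; the reaction energies compared come from the single level B3LYP-D3(BJ)/def2-SVP, for the gas phase; lower means more negative or less positive, and a lower member is named only where the two differ by more than 1.0 kcal/mol; the conditions behind a free energy are an ideal gas at 1 atm for each molecule, and 298.15 K; where one molecule becomes two, vibration is traded for the free motion of a further molecule, and the entropy so gained puts the reaction energy in free energy below the electronic one.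

In electronic energy the cyclopentyl member shows a reaction energy of 3.7 kcal/mol, the 4-cyanophenyl member one of -4.7 kcal/mol: the 4-cyanophenyl member is lower in reaction energy by 8.4 kcal/mol.

Taken in free energy, the reaction energy is -12.7 kcal/mol in the cyclopentyl member's case and -17.5 kcal/mol in the 4-cyanophenyl member's; the two differ by 4.8 kcal/mol, with the 4-cyanophenyl member the lower.

The 4-cyanophenyl member's reaction energy less the cyclopentyl member's equals the energy of an exchange on paper, in which the 4-cyanophenyl member's reaction runs forwards and the cyclopentyl member's backwards.

As the kind of energy changes, the cyclopentyl member's reaction energy shifts by -16.4 kcal/mol, the 4-cyanophenyl member's by -12.8 kcal/mol: the difference goes from -8.4 kcal/mol to -4.8 kcal/mol, a change of 3.6 kcal/mol.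

The count for this class covers 300 pairs built from 247 reactions: a pair's difference changes by a median of 0.5 kcal/mol, against 14.4 kcal/mol for a reaction energy alone, both as sizes; in eight pairs out of ten the change is 1.2 kcal/mol or less; a lower member is named in electronic energy in 215 pairs; in free energy that member stays lower in 176, gives way in 1, and the call is too close in 38; that count includes this pair.

For one more pair from the class, carry the difference in electronic energy over unchanged; eight times out of ten the difference in free energy lies within 1.2 kcal/mol of that; the lower member stays the lower in 176 of 215 pairs that can be ranked; single reaction energies are shifted at least twice as much, 14.4 kcal/mol against 0.5 kcal/mol in the median; the accuracy of the harmonic treatment is not what these counts test.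

For this pair the rule is off by 3.6 kcal/mol, a miss outside the 1.2 kcal/mol that covers eight pairs in ten; in electronic energy as in free energy, the lower reaction energy belongs to the 4-cyanophenyl member.

How often such an estimate holds was counted on some computed cases of the class; for further cases it may hold less often.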